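Four bonds change in `C[N:3]1C[CH:4]([OH:6])[CH2:1]1>>C[N:3]1C[C@H:4]1[CH2:1][OH:6]`: N3-C4 and C1-O6 form, while C4-O6 and N3-C1 break. A carbon-nitrogen bond forms, a carbon-oxygen bond forms, a carbon-nitrogen bond breaks and a carbon-oxygen bond breaks: this step and the other members of its class, steps that start from one molecule, taken from two public data sets and computed anew, share this pattern of bonds. Membership goes by the changing bonds and by which of them share an atom, not by what else the molecule bears; the largest member has 10 non-hydrogen atoms. The reactant is an azetidine, a saturated ring of four atoms made up of N3, C1, C4 and one unlabelled methylene carbon. N3 is the ring nitrogen, a tertiary amine centre that carries a methyl group and is bonded to C1 and to the unlabelled methylene carbon. C1 is a methylene carbon with N3 and C4 as its neighbours. C4 is a secondary carbinol carbon: it carries one hydrogen and the hydroxyl group, whose oxygen is O6, and its ring neighbours are C1 and the unlabelled methylene carbon. At the saddle point N3, C4, O6 and C1 form a ring of four atoms. The product is an aziridine: the new N3-C4 bond closes a ring of three atoms, N3, C4 and the unlabelled methylene carbon. C1 stands outside that ring, attached to C4, and through the new C1-O6 bond it is the carbon of a primary alcohol. C4 now bears one hydrogen, C1, N3 and the unlabelled methylene carbon, and the product is drawn with C4 as a stereocentre of one configuration. On geometries from B3LYP-D3(BJ)/def2-SVP throughout: electronic energies in the gas phase, with barriers from the minimum at the reactant end of the path. The barrier of this step: 92.2 kcal/mol at B3LYP-D3(BJ)/def2-SVP; 97.4 kcal/mol at ωB97M-V/def2-TZVP; the move, +5.2 kcal/mol. Among the 107 steps of its class computed alike the median move is +1.4 kcal/mol; between -1.9 kcal/mol and +6.9 kcal/mol lie eight of ten: this step lies inside that span. A median move of +1.4 kcal/mol is less than the scatter around it: the allowance counts for more than the median; for a next step computed alike expect the barrier at ωB97M-V/def2-TZVP within 5.5 kcal/mol of its barrier at B3LYP-D3(BJ)/def2-SVP plus the class's median: in the class itself that held for eight of ten or more of the steps. Left as it stands, this step's 92.2 kcal/mol at B3LYP-D3(BJ)/def2-SVP lies 5.2 kcal/mol from its barrier at ωB97M-V/def2-TZVP; the class's median added gives a sum of 93.6 kcal/mol, 3.8 kcal/mol away: within the allowance. This step is one of the 107 steps counted.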